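The aldehyde `CC(C)[CH:7]=[O:3]` adds across the diene `[CH2:4]=[CH:2][CH:5]=[CH2:1]` in the hydrogen member and across the diene `[CH2:4]=[CH:2]/[CH:5]=[CH:1]/C#N` in the cyano member. C7 is the aldehyde carbon and O3 its oxygen. In both members C4-C7 and C1-O3 form, C7-O3 drops to a single bond, C4-C2 and C5-C1 drop to single bonds, and C2-C5 rises to a double bond. The products are the six-membered rings `CC(C)[C@H:7]1[CH2:4][CH:2]=[CH:5][CH2:1][O:3]1` and `CC(C)[C@H:7]1[CH2:4][CH:2]=[CH:5][C@@H:1](C#N)[O:3]1`. The one group that varies stands on C1, a diene terminus and an atom that gains a bond: a hydrogen in one member, a cyano group in the other. O3 attaches to C1, so the cyano group ends up on a ring carbon bonded to oxygen.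

The forecaster reasoned that a carbonyl partner would run best with an electron-rich diene. It expected the carbon-carbon bond to run ahead of the carbon-oxygen bond, with positive character collecting on the diene and above all on C1. A cyano group on C1 should destabilize that charge pattern, and it should also weaken the main interaction with the carbonyl by lowering the diene's highest occupied orbital. On this reasoning the forecaster expected the hydrogen member to have the lower barrier, and it guessed a figure for the gap.

The level is ωB97M-V/def2-TZVP//B3LYP-D3(BJ)/def2-SVP in the gas phase and the energies are given in electronic energy, unless something else is named; a barrier is counted from the separated molecules. The blind forecast that the hydrogen member would have the lower barrier holds: the barrier in electronic energy above the separated molecules at ωB97M-V/def2-TZVP//B3LYP-D3(BJ)/def2-SVP in the gas phase for the cyano member, 28.7 kcal/mol, is higher than that for the hydrogen member, 26.6 kcal/mol. In the calculation, the barrier in electronic energy above the separated molecules at ωB97M-V/def2-TZVP//B3LYP-D3(BJ)/def2-SVP in the gas phase of the cyano member lies 2.1 kcal/mol above that of the hydrogen member. As to the size of that gap, the blind forecast of 3.5 kcal/mol for the gap by which the hydrogen member would lie below the other, both barriers taken in electronic energy above the separated molecules at ωB97M-V/def2-TZVP//B3LYP-D3(BJ)/def2-SVP in the gas phase, came out 1.4 kcal/mol too large, which counts as a hit.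

Each transition state is endo, with the reacting atoms in a ring of six. By bond order is meant the Wiberg bond order in the IAO basis, by charge the IAO charge, at B3LYP-D3(BJ)/def2-SVP. The varied group stands on C1, and the next thing to ask about is that atom. At C1, the charge on C1 at the transition state of the hydrogen member, -0.13 e, is more negative than that at the transition state of the cyano member, -0.05 e. The two members are about the same in the mean share of their change in bond order that the two forming bonds have made, the charge on C4, the charge on C7 and the charge on O3, all at the transition state. How evenly do the two forming bonds C4-C7 and C1-O3 change? The synchronicity at the transition state of the cyano member, 0.81, is smaller than that at the transition state of the hydrogen member, 0.90. On the position along the path, the transition state is central in both members. Where the step ends, the reaction energy in electronic energy between the separate, relaxed molecules of the two sides at ωB97M-V/def2-TZVP//B3LYP-D3(BJ)/def2-SVP in the gas phase for the cyano member, -21.8 kcal/mol, is higher than that for the hydrogen member, -26.7 kcal/mol. Last comes the pair of barriers from the geometry step: the barrier in electronic energy above the separated molecules at B3LYP-D3(BJ)/def2-SVP in the gas phase for the hydrogen member, 21.7 kcal/mol, is lower than that for the cyano member, 24.2 kcal/mol.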